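Let us begin with what the forecaster could see, and what it could not. It had the structures, the bonds that change, the level and the medium, and it had no number from the calculation. You get the same view, so look at the step as drawn: `COc1ccc([S@@:3](=[O:5])[C@@H:8](C)[CH3:1])cc1>>COc1ccc([S:3][OH:5])cc1.C[CH:8]=[CH2:1]`.

The step drawn here, read from left to right, is a sulfoxide syn elimination.

Read the left side with me, and keep your eye on the labels. S3 carries the ring with its methoxy group, the oxygen O5 and the carbon C8. C8 carries a methyl group and C1, and C1 carries H1. Which bonds must change? H1-O5 forms, H1-C1 breaks and C8-S3 breaks, while C1-C8 rises to a double bond and S3-O5 drops to a single bond. The right side holds propene and the ring again, now with S3 joined to O5 and O5 joined to H1.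

How high should the barrier be? The forecaster reasoned that the ring would trim the barrier only slightly because it sat on sulfur. It reasoned that the secondary carbon C8 would weaken its bond to sulfur and lower the barrier a little. The forecaster concluded that the barrier should stand somewhat under that of a simple alkyl sulfoxide.

What lengths should you look for? From the structures one would expect C8-S3 to stretch strongly at the transition state. H1-C1 should also be stretched well past its normal length, with H1 on its way to O5.

And what should the transition state look like? The forecaster reasoned that the step would cost energy because one molecule would give two fragments. It concluded that the transition state would lie past the midpoint and be late.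

Now we turn to the calculation, where energies are given in electronic energy at PBE0-D3(BJ)/def2-TZVP//B3LYP-D3(BJ)/def2-SVP in the gas phase, unless something else is named, and a barrier is counted from the reactant at its lowest located minimum. Where does the step end? The far side comes with a reaction energy of 25.5 kcal/mol in electronic energy between the separate, relaxed molecules of the two sides at PBE0-D3(BJ)/def2-TZVP//B3LYP-D3(BJ)/def2-SVP in the gas phase. And how high is the climb on the way there? The calculation gives a 31.6 kcal/mol barrier in electronic energy above the reactant at its lowest located minimum at PBE0-D3(BJ)/def2-TZVP//B3LYP-D3(BJ)/def2-SVP in the gas phase. The blind forecast of 26.0 kcal/mol for the barrier in electronic energy above the reactant at its lowest located minimum at PBE0-D3(BJ)/def2-TZVP//B3LYP-D3(BJ)/def2-SVP in the gas phase was 5.6 kcal/mol too low.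

Next comes the geometry, one bond at a time. Take the bond that H1 leaves. The path starts with H1-C1 measuring 1.10 Å at the reactant end of the path and passes through H1-C1 measuring 1.33 Å at the transition state. The forecast of 1.35 Å for H1-C1 was 0.02 Å too long, which counts as a hit.

Now go to the bond at sulfur. Here the path runs from C8-S3 measuring 1.88 Å at the reactant end of the path to C8-S3 measuring 2.48 Å at the transition state. The forecast of 2.40 Å for C8-S3 was 0.08 Å too short, which counts as a hit.

And the bond that H1 is heading for? The saddle point has H1-O5 measuring 1.29 Å, and the path closes with H1-O5 measuring 0.98 Å at the product end of the path.

What moves at the saddle point? The optimised structure has a single imaginary frequency of 1093i cm-1. H1-O5 makes up 52% of the stretching of the three forming and breaking bonds in the imaginary mode, and H1-C1 makes up 48% of the stretching of the three forming and breaking bonds in the imaginary mode. C8-S3 makes up 0% of the stretching of the three forming and breaking bonds in the imaginary mode.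

Let us look at the electrons next. For what comes now, the charges are IAO charges and the bond orders are of Wiberg's kind, in the IAO basis, at B3LYP-D3(BJ)/def2-SVP. Set S3 with a charge of 1.02 e at the reactant end of the path beside S3 with a charge of 0.62 e at the transition state. For the oxygen, the pair is O5 with a charge of -0.88 e at the reactant end of the path and O5 with a charge of -0.69 e at the transition state. On the carbon side stand C8 with a charge of -0.20 e at the reactant end of the path and C8 with a charge of -0.07 e at the transition state.

How far have the bonds come? The transition state shows an H1-C1 bond order of 0.48 and an H1-O5 bond order of 0.40. Its heavy-atom bonds show a C8-S3 bond order of 0.35 and a C1-C8 bond order of 1.38. The bond order of C8-S3 at the transition state, 0.35, is smaller than that of H1-C1, 0.48.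

And the course of the path? The path runs in one stage, and along the path H1-C1 and H1-O5 change together. At the transition state, H1-C1 and H1-O5 are about equally far along. In numbers, H1-C1 has covered 51% of the way to its product bond order at the transition state, and H1-O5 has covered 49% of the way to its product bond order. C8-S3 has covered 58% of the way to its product bond order. On average the three forming and breaking bonds stand at 53% of their change in bond order.

As to the look of the saddle point, the blind forecast that the transition state would be late does not hold: this is a central transition state.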